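`O=C(C[Se:3]CC(=O)C(F)(F)F)C(F)(F)F.C[C:1](=[O:6])[O:5][OH:7]`

We start at the selenium of the molecule on the left of the board. Se3 carries two methylene groups, and each methylene is bonded to a ketone carbon that bears a trifluoromethyl group. The two arms are drawn alike. In the peracid, C1 bears a methyl group, a doubly bonded O6 and a singly bonded O5; O5 is joined to O7, and O7 holds H7. Let us write out the whole change: `O=C(C[Se:3]CC(=O)C(F)(F)F)C(F)(F)F.C[C:1](=[O:6])[O:5][OH:7]>>O=C(C[Se:3](CC(=O)C(F)(F)F)=[O:7])C(F)(F)F.C[C:1]([OH:6])=[O:5]`. As drawn, from left to right, this step is an oxidation of a selenide to the selenoxide by a peracid.

We read across the arrow. Se3-O7 forms and O7-O5 breaks. O7-H7 breaks too, and H7-O6 forms. The oxygen on Se3 in the product is O7, the outer oxygen of the peracid, and H7 ends up on O6. O5-C1 gains double-bond character, and C1-O6 drops to a single bond.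

The saddle point and the minima on both sides come from one optimisation, at B3LYP-D3(BJ)/def2-SVP in the gas phase. Every other level we look at today is a single point on those geometries, so the atoms stay where they are and only the level changes. How high is the barrier at the geometry's own level? What do the other levels give on the same structures? And what part of the barrier belongs to the dispersion term?

What follows is electronic energy at B3LYP-D3(BJ)/def2-SVP in the gas phase, with each barrier counted from the separated molecules, wherever nothing else is named. For the geometry's own level, the calculation has a 5.3 kcal/mol barrier in electronic energy above the separated molecules at B3LYP-D3(BJ)/def2-SVP in the gas phase. Keep the dispersion term and take the other basis set, and we have a 5.2 kcal/mol barrier in electronic energy above the separated molecules at B3LYP-D3(BJ)/6-31G(d)//B3LYP-D3(BJ)/def2-SVP in the gas phase. Leave the dispersion term out on the original basis set, and the same structures carry an 11.3 kcal/mol barrier in electronic energy above the separated molecules at B3LYP/def2-SVP//B3LYP-D3(BJ)/def2-SVP in the gas phase. Make both changes at once, and we arrive at an 11.1 kcal/mol barrier in electronic energy above the separated molecules at B3LYP/6-31G(d)//B3LYP-D3(BJ)/def2-SVP in the gas phase.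

Now we turn to the two ends of the arrow, in the same sequence of levels. The geometry's own level brings a reaction energy of -21.4 kcal/mol in electronic energy between the separate, relaxed molecules of the two sides at B3LYP-D3(BJ)/def2-SVP in the gas phase. Next comes a reaction energy of -20.4 kcal/mol in electronic energy between the separate, relaxed molecules of the two sides at B3LYP-D3(BJ)/6-31G(d)//B3LYP-D3(BJ)/def2-SVP in the gas phase. Then we write down a reaction energy of -19.7 kcal/mol in electronic energy between the separate, relaxed molecules of the two sides at B3LYP/def2-SVP//B3LYP-D3(BJ)/def2-SVP in the gas phase. The last of the four gives a reaction energy of -18.7 kcal/mol in electronic energy between the separate, relaxed molecules of the two sides at B3LYP/6-31G(d)//B3LYP-D3(BJ)/def2-SVP in the gas phase.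

Back to the barrier, and to how far each level stands from the geometry's own. Going from B3LYP-D3(BJ)/def2-SVP to B3LYP-D3(BJ)/6-31G(d)//B3LYP-D3(BJ)/def2-SVP, in electronic energy in the gas phase, moves the barrier, counted from the separated molecules, by 0.1 kcal/mol: the two values count as about the same. For the other basis set with the dispersion term left out, going from B3LYP-D3(BJ)/def2-SVP to B3LYP/6-31G(d)//B3LYP-D3(BJ)/def2-SVP, in electronic energy in the gas phase, raises the barrier, counted from the separated molecules, by 5.8 kcal/mol. And the dispersion term on its own? At B3LYP-D3(BJ)/def2-SVP, in electronic energy, the D3(BJ) dispersion term lowers the barrier, counted from the separated molecules, by 6.0 kcal/mol.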